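The starting material `C[CH:1](C)[O:2][C@@H:7](C)[O:5]O` is built around one carbon, C7, that carries a methyl group, a hydrogen and two oxygens. One of these, O2, is the ether oxygen that leads on to C1, the central carbon of an isopropyl group with its two methyl groups. The other, O5, is the inner oxygen of a hydroperoxy group and holds the outer oxygen with its hydrogen.

The products are `C[CH:7]=[O:2]` and `C[CH:1](C)[O:5]O`. Reading across, the isopropyl carbon changes its oxygen partner. C1-O2 breaks and C1-O5 forms, so that the hydroperoxy group ends up on the isopropyl group. C7-O5 breaks, and C7-O2 rises to a double bond, which leaves C7 as the carbonyl carbon of the aldehyde. The oxygen-oxygen bond and all bonds to hydrogen stay as drawn. At the saddle point the reacting atoms C1, O2, C7 and O5 form a ring of four atoms.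

For someone who wants to know whether this peroxide can fall apart in this way, the questions are plain. How high is the barrier for moving an isopropyl group from one oxygen to the other through such a ring? What do the two ends of the path differ by in energy? And how far does the answer depend on the level that is asked?

A word on conventions comes before any energy: barriers are counted from the minimum at the reactant end of the path; unless something else is named they are given in electronic energy, in the gas phase, at B3LYP-D3(BJ)/def2-SVP. The geometries come from that level, and every other level is a single point on them.

On the geometry's own level the calculation finds a barrier in electronic energy above the minimum at the reactant end of the path at B3LYP-D3(BJ)/def2-SVP in the gas phase that comes to 63.9 kcal/mol. The two ends of the path are separated by a reaction energy in electronic energy between the minima at the two ends of the path at B3LYP-D3(BJ)/def2-SVP in the gas phase that comes to 3.2 kcal/mol.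

Next the dispersion term is left out. That yields a barrier in electronic energy above the minimum at the reactant end of the path at B3LYP/def2-SVP//B3LYP-D3(BJ)/def2-SVP in the gas phase that comes to 64.3 kcal/mol. As for the correction itself, at B3LYP-D3(BJ)/def2-SVP, in electronic energy, the D3(BJ) dispersion term moves the barrier, counted from the minimum at the reactant end of the path, by 0.5 kcal/mol, which counts as about the same. The matching energy of reaction is a reaction energy in electronic energy between the minima at the two ends of the path at B3LYP/def2-SVP//B3LYP-D3(BJ)/def2-SVP in the gas phase that comes to 2.4 kcal/mol.

The remaining level returns a barrier in electronic energy above the minimum at the reactant end of the path at M06-2X/def2-TZVP//B3LYP-D3(BJ)/def2-SVP in the gas phase that comes to 73.8 kcal/mol, alongside a reaction energy in electronic energy between the minima at the two ends of the path at M06-2X/def2-TZVP//B3LYP-D3(BJ)/def2-SVP in the gas phase that comes to 5.3 kcal/mol. Set against the geometry's own level, in electronic energy in the gas phase, the change from B3LYP-D3(BJ)/def2-SVP to M06-2X/def2-TZVP//B3LYP-D3(BJ)/def2-SVP raises the barrier, counted from the minimum at the reactant end of the path, by 9.9 kcal/mol.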